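What the forecaster could see was the drawn structures and the bonds that change; what it could not see was any number from a calculation. The step as drawn is `C[C:7](=O)[CH2:1]/[C:2](C)=[CH:4]\N>>C[C:7](=O)[CH:4](N)[C:2](C)=[CH2:1]`. In the reactant, C7 is the carbonyl carbon of the acetyl group and is bonded to C1, and C1 is bonded to C2. C2 carries a methyl group and a double bond to C4, and C4 carries the amino group. In the product, C7 is bonded to C4, which keeps its amino group, and C1 is a methylene end doubly bonded to C2. So C7-C4 forms and C1-C7 breaks, while C1-C2 rises to a double bond and C2-C4 drops to a single bond. The reacting atoms C1, C2, C4 and C7 form a ring of four atoms at the transition state.

The forecaster reasoned that C7 would slide across the three-carbon unit in one four-center event. The forecaster argued that the nitrogen would leave C4 electron poor, and that this would work against a smooth concerted path. It pictured the transition state as an acetyl-like fragment held against an allyl unit. The forecaster judged that such charge separation would be expensive, and that this cost would lift the barrier above that of a simple pericyclic shift. It reasoned that the product would lose the enamine conjugation of the reactant and would lie somewhat uphill. The transition state was therefore expected to be central, with both partial bonds long and of similar length. The forecaster expected C7-C4 to be slightly longer than C1-C7 because C4 would be the less willing partner. The forecaster guessed a figure for the barrier and for each of the two lengths.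

The first question is the height of the climb. What follows is electronic energy at ωB97M-V/def2-TZVP on geometries from B3LYP-D3(BJ)/def2-SVP in the gas phase wherever nothing else is named, with each barrier counted from the minimum at the reactant end of the path. The calculation gives a 68.9 kcal/mol barrier in electronic energy above the minimum at the reactant end of the path at ωB97M-V/def2-TZVP//B3LYP-D3(BJ)/def2-SVP in the gas phase. The blind forecast of 40.0 kcal/mol for the barrier in electronic energy above the minimum at the reactant end of the path at ωB97M-V/def2-TZVP//B3LYP-D3(BJ)/def2-SVP in the gas phase was 28.9 kcal/mol too low. Between the two ends of the step, next comes a reaction energy in electronic energy between the minima at the two ends of the path at ωB97M-V/def2-TZVP//B3LYP-D3(BJ)/def2-SVP in the gas phase that comes to 6.4 kcal/mol.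

The geometry of the saddle point is the second question, and the optimised structure has a single imaginary frequency of 697i cm-1. The breaking bond appears as C1-C7 measuring 1.52 Å at the reactant end of the path, and the saddle point has C1-C7 measuring 2.15 Å at the transition state. The forecast of 2.15 Å for C1-C7 was exactly right, which counts as a hit. The new bond appears as C7-C4 measuring 1.54 Å at the product end of the path, and the saddle point has C7-C4 measuring 2.13 Å at the transition state. The forecast of 2.25 Å for C7-C4 was 0.12 Å too long, which counts as a hit. Of the stretching of the two forming and breaking bonds in the imaginary mode, C1-C7 makes up 61%.

How far have the bonds come at this point? The charges are IAO charges and the bond orders are of Wiberg's kind, in the IAO basis, at B3LYP-D3(BJ)/def2-SVP. The saddle point carries a C7-C4 bond order of 0.34 at the transition state and a C1-C7 bond order of 0.37. Along the carbon chain stand a C1-C2 bond order of 1.27 and a C2-C4 bond order of 1.22. C7-C4 stands at 35% of its change in bond order, and C1-C7 stands at 62% of its change in bond order. On average the two forming and breaking bonds stand at 48% of their change in bond order. At the transition state, C7-C4 is less advanced than C1-C7. Along the path C1-C7 changes before C7-C4, and along the path the bonds change in one stage. As for the position of the transition state along the path, the blind forecast that the transition state would be central holds: the saddle point is central.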